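I take the bonds as the drawing gives them: `C[C@@H:2]1[C:8](=O)[CH:3]=[C:4]1c1ccc([N+](=O)[O-])cc1>>C/[CH:2]=[C:4](/c1ccc([N+](=O)[O-])cc1)[CH:3]=[C:8]=O`. C8-C2 breaks. C3-C4 drops to a single bond. C4-C2 rises to a double bond. C8-C3 rises to a double bond. No pair of separate atoms gets a new bond in the drawing. The ring comes apart at one place.

As drawn, from left to right, this step is an electrocyclic ring opening of a cyclobutenone to a vinylketene.

Now I look at what sits where. The ring has four atoms. It runs C2, C8, C3, C4 and back to C2. C2 carries a methyl group and a hydrogen. C8 carries the carbonyl oxygen. C3 carries a hydrogen. C4 carries the para-nitrophenyl group. In the open chain, C4 still holds that aryl group and links C2 to C3. C8 ends up at the tip of the chain, with its oxygen.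

So I have my questions. How long is C8-C2 at the transition state? How far have the neighbouring bonds moved by then? What happens to the charges at the two ends of C8-C2? Where on the path does the transition state lie? How high is it, and where does the step end?

I start with the length. The ring bond begins with a C8-C2 distance of 1.57 Å at the reactant end of the path, and the optimised saddle structure shows a C8-C2 distance of 2.10 Å at the transition state. I check that structure next: it has a single imaginary frequency of 576i cm-1.

A length leaves the bonding open, so I turn to the orders. Here bond orders are Wiberg bond orders in the IAO basis and charges are IAO charges, at B3LYP-D3(BJ)/def2-SVP. The transition state carries a C8-C2 bond order of 0.41 at the transition state. C8-C2 has covered 58% of the way to its product bond order. Around the ring stand a C8-C3 bond order of 1.35, a C4-C2 bond order of 1.29 and a C3-C4 bond order of 1.34.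

Now the two ends of the breaking bond. The calculation has a charge of 0.37 e on C8 at the reactant end of the path and a charge of 0.40 e on C8 at the transition state. The other end has a charge of -0.15 e on C2 at the reactant end of the path and a charge of -0.20 e on C2 at the transition state.

I place the point on the path. The transition state is central, and along the path the bonds change in one stage.

Now the height, with one convention settled: energies are given in electronic energy at PBE0-D3(BJ)/def2-TZVP//B3LYP-D3(BJ)/def2-SVP in the gas phase, unless something else is named, and a barrier is counted from the reactant at its lowest located minimum. The step costs a barrier in electronic energy above the reactant at its lowest located minimum at PBE0-D3(BJ)/def2-TZVP//B3LYP-D3(BJ)/def2-SVP in the gas phase that comes to 29.7 kcal/mol. It ends at the open chain with a reaction energy in electronic energy between the reactant and the product, each at its lowest located minimum at PBE0-D3(BJ)/def2-TZVP//B3LYP-D3(BJ)/def2-SVP in the gas phase that comes to 1.7 kcal/mol.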